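I read the drawing before any number: `CSc1ccc([N:8]=[N+:6]=[N-:3])cc1.N#C/[CH:1]=[CH:4]/C#N>>CSc1ccc([N:8]2[N:6]=[N:3][C@H:4](C#N)[C@H:1]2C#N)cc1`. The azide runs N8, N6, N3. N8 carries a benzene ring, and that ring has a methylthio group on the carbon opposite N8. N3, at the far end, carries no group at all. On the alkene, C1 and C4 each carry one cyano group and one hydrogen, so the two ends of the double bond look alike. All those groups stay in place in the product, which has a new five-membered ring of three nitrogens and two carbons. Two bonds form, N8-C1 and N3-C4, and C1-C4 and N6-N8 each drop to a single bond.

As drawn, from left to right, this step is a 1,3-dipolar cycloaddition of an azide to an alkene.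

The forecaster reasoned that the methylthio group would push up the filled frontier orbital of the azide. It reasoned that the two cyano groups would pull down the empty frontier orbital of the alkene, and that the gap between the two would close. That pairing should bring the barrier down. The forecaster thought that bending the azide would still cost energy, and that the cyano groups would also steady the free alkene. The forecaster reasoned that trading two pi bonds for two new sigma bonds would leave the product clearly downhill of the start. It also assumed that a nitrogen-nitrogen double bond would stay inside the ring.

How high is the climb, then? One saddle point can carry several barrier numbers, all correct, and I want the terms spelled out. The level is ωB97M-V/def2-TZVP//B3LYP-D3(BJ)/def2-SVP in the gas phase and the energies are given in electronic energy, unless something else is named; a barrier is counted from the separated molecules. On those terms the calculation finds a barrier in electronic energy above the separated molecules at ωB97M-V/def2-TZVP//B3LYP-D3(BJ)/def2-SVP in the gas phase that comes to 17.2 kcal/mol. The blind forecast of 18.0 kcal/mol for the barrier in electronic energy above the separated molecules at ωB97M-V/def2-TZVP//B3LYP-D3(BJ)/def2-SVP in the gas phase was 0.8 kcal/mol too high, which counts as a hit.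

The method comes next. Keeping the structures of the saddle point and of the minima on both sides as B3LYP-D3(BJ)/def2-SVP gave them, the barrier in electronic energy above the separated molecules in the gas phase is 12.6 kcal/mol at B3LYP-D3(BJ)/def2-SVP, 16.2 kcal/mol at B3LYP-D3(BJ)/def2-TZVP, 19.9 kcal/mol at M06-2X/def2-TZVP, 11.5 kcal/mol at PBE0-D3(BJ)/def2-SVP and 17.2 kcal/mol at ωB97M-V/def2-TZVP. One change touches only the basis set: in electronic energy in the gas phase, the change from B3LYP-D3(BJ)/def2-SVP to B3LYP-D3(BJ)/def2-TZVP//B3LYP-D3(BJ)/def2-SVP raises the barrier, counted from the separated molecules, by 3.6 kcal/mol. Another swaps the method and the basis set: in electronic energy in the gas phase, the change from B3LYP-D3(BJ)/def2-SVP to M06-2X/def2-TZVP//B3LYP-D3(BJ)/def2-SVP raises the barrier, counted from the separated molecules, by 7.3 kcal/mol. A third swaps only the method: in electronic energy in the gas phase, the change from B3LYP-D3(BJ)/def2-SVP to PBE0-D3(BJ)/def2-SVP//B3LYP-D3(BJ)/def2-SVP lowers the barrier, counted from the separated molecules, by 1.1 kcal/mol.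

Solvent comes last, two solvents with two models each. For acetonitrile, going from the gas phase to a conductor-like polarizable continuum model of acetonitrile at B3LYP-D3(BJ)/def2-SVP, in electronic energy, moves the barrier, counted from the separated molecules, by 0.7 kcal/mol, which counts as about the same. The second model of it gives this: going from the gas phase to the SMD (solvation model based on density) continuum model of acetonitrile at B3LYP-D3(BJ)/def2-SVP, in electronic energy, moves the barrier, counted from the separated molecules, by 0.2 kcal/mol, which counts as about the same. For toluene, going from the gas phase to a conductor-like polarizable continuum model of toluene at B3LYP-D3(BJ)/def2-SVP, in electronic energy, moves the barrier, counted from the separated molecules, by 0.4 kcal/mol, which counts as about the same. Its second model completes the set: going from the gas phase to the SMD (solvation model based on density) continuum model of toluene at B3LYP-D3(BJ)/def2-SVP, in electronic energy, moves the barrier, counted from the separated molecules, by 0.1 kcal/mol, which counts as about the same.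

Now to where the step leads. The step has a reaction energy in electronic energy between the minima at the two ends of the path at ωB97M-V/def2-TZVP//B3LYP-D3(BJ)/def2-SVP in the gas phase that comes to -11.7 kcal/mol. It also has a reaction energy in electronic energy between the minima at the two ends of the path at B3LYP-D3(BJ)/def2-SVP in the gas phase that comes to -4.2 kcal/mol. The same step shows a reaction energy in electronic energy between the separate, relaxed molecules of the two sides at ωB97M-V/def2-TZVP//B3LYP-D3(BJ)/def2-SVP in the gas phase that comes to -21.1 kcal/mol. The blind forecast of -27.0 kcal/mol for the reaction energy in electronic energy between the separate, relaxed molecules of the two sides at ωB97M-V/def2-TZVP//B3LYP-D3(BJ)/def2-SVP in the gas phase was 5.9 kcal/mol too low.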